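Start with the groups on the reacting atoms in `C[C@H:9]1[CH2:5][NH:8][C@H:2]1C#N>>C[CH:9]=[CH2:5].[H]/[N:8]=[CH:2]\C#N`: C9 carries a methyl group and one hydrogen, C2 a cyano group and one hydrogen, C5 two hydrogens, N8 one hydrogen. A carbon-carbon bond breaks, a carbon-nitrogen bond breaks, a carbon-carbon single bond becomes a double bond and a carbon-nitrogen single bond becomes a double bond: this step and the other members of its class, steps that start from one molecule, taken from two public data sets and computed anew, share this pattern of bonds. Of a structure only the changing bonds, and which of them have an atom in common, decide on membership; 9 non-hydrogen atoms is the largest member's size. The reactant `C[C@H:9]1[CH2:5][NH:8][C@H:2]1C#N` is an azetidine: a saturated four-membered ring with one nitrogen, bonded round as C9, C5, N8, C2 and back to C9. N8 is a secondary amine nitrogen bonded to C5 and C2. The carbon with the cyano group is a direct neighbour of N8; the carbon with the methyl group is bonded to C5 and C2 and has no bond to N8. C9 and C2 are both drawn as stereocentres. Two ring bonds break, C9-C2 and C5-N8, and they share no atom. One ring molecule gives two open-chain molecules. C9-C5 rises to a double bond in propene `C[CH:9]=[CH2:5]`, where C5 is a methylene end and C9 bears the methyl group. N8-C2 rises to a double bond in the imine `[H]/[N:8]=[CH:2]\C#N`, where N8 bears its hydrogen and C2 the cyano group, whose triple bond stands directly beside the new carbon-nitrogen double bond. Measured from the minimum at the reactant end of the path, the two barriers share one level, B3LYP-D3(BJ)/def2-SVP, which also gave geometries and harmonic frequencies; the gas counts as ideal, 1 atm, 298.15 K; in this class one molecule passes through the saddle point. To the electronic barrier are added the changes in zero-point energy and thermal enthalpy and the entropy term, which is minus the temperature times the change in entropy. For this step the calculation gives 84.8 kcal/mol in electronic energy and 79.4 kcal/mol in free energy: its correction is -5.4 kcal/mol. By itself the entropy term is -1.6 kcal/mol: on one molecule's way to the saddle point, translation and nearly all rotation stay as they were. 77 of this class's steps give a median correction of -3.5 kcal/mol; their middle four fifths span -4.7 kcal/mol to -2.2 kcal/mol; the step told here lies under that range. The rule to carry over: electronic barrier less 3.5 kcal/mol gives the barrier in free energy, within 1.3 kcal/mol for at least four in five counted steps. 84.8 kcal/mol less 3.5 kcal/mol leaves 81.3 kcal/mol; computed: 79.4 kcal/mol; the gap, 1.9 kcal/mol, lies outside the margin.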